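The groups at the reacting atoms can be read directly from the drawn reaction: `COCc1ccc([C:9]#[N+:8][S-:6])cc1.Br[C:4]#[CH:2]>>COCc1ccc(-[c:9]2[n:8][s:6][cH:2][c:4]2Br)cc1`. As drawn, from left to right, this step is a 1,3-dipolar cycloaddition of a nitrile sulfide to an alkyne.

The left side holds two molecules. One is the nitrile sulfide, in which the carbon C9 carries a benzene ring, and that ring bears a methoxymethyl group para to C9. A triple bond joins C9 to N8, which has a formal positive charge. N8 is bonded in turn to S6, a terminal atom with a formal negative charge and no further substituent. The other molecule is bromoacetylene, a two-carbon alkyne in which a triple bond joins C4 to C2. C4 bears the bromine atom and C2 bears a hydrogen.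

The right side holds a single molecule without formal charges, built on a five-membered isothiazole ring that runs through C9, N8, S6, C2 and C4. Two new bonds close this ring. C9-C4 joins the carbon bearing the benzene ring to the carbon bearing bromine, and S6-C2 joins the sulfur to the carbon bearing hydrogen. None of the drawn bonds breaks outright: C9-N8 and C4-C2, triple on the left, stand as ring bonds on the right. The reacting atoms keep their substituents, and the pairing of the two ends places them side by side in the product: the bromine atom on C4 stands next to the benzene ring on C9, and the hydrogen on C2 stands next to S6.

By reaction energy is meant the difference between the separate, relaxed molecules of the two sides; one set of geometries, optimised at B3LYP-D3(BJ)/def2-SVP, serves both levels; the energies are electronic, in the gas phase. The reaction energy of this step is -82.8 kcal/mol at B3LYP-D3(BJ)/def2-SVP, -89.8 kcal/mol at ωB97M-V/def2-TZVP; that is a shift of -7.0 kcal/mol. For this class (396 counted steps), the shift has its median at -6.5 kcal/mol; -8.3 kcal/mol to -4.7 kcal/mol holds eight of ten; this step is among those counted and lies inside that span. Given a further step of the class, the class's rule gives that step's reaction energy at ωB97M-V/def2-TZVP as the one at B3LYP-D3(BJ)/def2-SVP less 6.5 kcal/mol; 1.8 kcal/mol is the margin (how far that span reaches from its median); what the margin covers is the shift's spread among the counted steps, not the error of either level. Applied to this step, the rule turns -82.8 kcal/mol into -89.3 kcal/mol (less 6.5 kcal/mol), against -89.8 kcal/mol at ωB97M-V/def2-TZVP, 0.5 kcal/mol away, inside the margin.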